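One group is swapped between these two molecules: a nitro group in `C[C@:6]1([N+](=O)[O-])[CH:1]=[CH:8][CH2:2]1`, a 3-nitrophenyl group in `C[C@@:6]1(c2cccc([N+](=O)[O-])c2)[CH:1]=[CH:8][CH2:2]1`, and everything else stays as it was. Both molecules are four-membered rings with one ring double bond, and on one ring carbon both carry a methyl group beside the swapped group. That carbon is C6. In the nitro member, C6 is tied straight to nitrogen. In the 3-nitrophenyl member, C6 is tied to a carbon of a benzene ring, and the nitro group sits on that ring, two ring bonds from the point of attachment.

The reaction is a ring opening, written for the nitro member as `C[C@:6]1([N+](=O)[O-])[CH:1]=[CH:8][CH2:2]1>>C/[C:6]([N+](=O)[O-])=[CH:1]/[CH:8]=[CH2:2]`. C6-C2 breaks, C6-C1 rises to a double bond, C8-C2 rises to a double bond, and C1-C8 drops to a single bond. The swapped group therefore stands directly on an atom that loses a bond, and that same atom, C6, is bonded to C1, one end of the ring double bond.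

What does the swap do to the barrier? Does the breaking bond reach a different length at the transition state? Does charge settle differently on the two ends of that bond? Where does each reaction end?

For the energies, unless something else is named, an energy here is an electronic energy at ωB97M-V/def2-TZVP on geometries from B3LYP-D3(BJ)/def2-SVP in the gas phase, and a barrier is counted from the reactant at its lowest located minimum. Between the two members, going from the 3-nitrophenyl member to the nitro member raises the barrier in electronic energy above the reactant at its lowest located minimum at ωB97M-V/def2-TZVP//B3LYP-D3(BJ)/def2-SVP in the gas phase by 2.4 kcal/mol, from 37.2 kcal/mol to 39.6 kcal/mol.

Now the two transition states, side by side. By bond order is meant the Wiberg bond order in the IAO basis, by charge the IAO charge, at B3LYP-D3(BJ)/def2-SVP. The bond to ask about is the one that breaks at the carbon bearing the swapped group, C6-C2. In the calculation, the two members are about the same in the C6-C2 distance and the charge on C6, all at the transition state. As for the place of each structure along the path, the transition state is central in both members.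

The other end of the breaking bond is C2, the ring methylene, which becomes the open end of the chain. What charge does it carry on the way there? The optimised structures have a charge of -0.23 e on C2 at the transition state of the nitro member and a charge of -0.25 e on C2 at the transition state of the 3-nitrophenyl member.

Both reactions end in an open chain, with C6 double-bonded to C1 and C8 double-bonded to C2. How do the two ends compare? The reaction energy in electronic energy between the separate, relaxed molecules of the two sides at ωB97M-V/def2-TZVP//B3LYP-D3(BJ)/def2-SVP in the gas phase for the nitro member, -5.5 kcal/mol, is higher than that for the 3-nitrophenyl member, -10.7 kcal/mol.

The barriers can also be taken straight from the method that produced the geometries: the barrier in electronic energy above the reactant at its lowest located minimum at B3LYP-D3(BJ)/def2-SVP in the gas phase for the 3-nitrophenyl member, 32.7 kcal/mol, is lower than that for the nitro member, 35.4 kcal/mol.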